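Take nothing on trust, and begin at the reactant end of the path, with every bond as drawn. The reaction is `C[Se@@:5](=[O:2])[C:7](C)(C)[CH2:6]c1ccco1>>C[Se:5][OH:2].C[C:7](C)=[CH:6]c1ccco1`. Read the left side atom by atom. Se5 carries a methyl group and the oxygen O2, and it is bonded to C7. C7 bears two methyl groups and is joined to C6, a methylene carbon that holds the furan ring; H6 is one of the two hydrogens on C6. The right side holds two molecules, `C[Se]O` and `CC(C)=Cc1ccco1`. The step drawn here, read from left to right, is a selenoxide syn elimination.

The drawing fixes what has to happen. H6-O2 forms, H6-C6 breaks, C7-Se5 breaks, C6-C7 rises to a double bond, and O2-Se5 drops to a single bond. So H6 passes from C6 to O2, and Se5 parts from C7. The drawing fixes nothing beyond that: it shows neither how far each bond has moved at a given moment nor what the passage costs. Those answers have to come from the calculation, and its terms need stating. Energies are given in electronic energy at B3LYP-D3(BJ)/def2-SVP in the gas phase and a barrier is counted from the minimum at the reactant end of the path, unless something else is named. The bond orders are of Wiberg's kind, in the IAO basis and the charges are IAO charges.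

Now to H6, with C6 on one side and O2 on the other: what do the distances and bond orders say on the climb, and what of C7-Se5? The point at 25% of the stretch of the path in which the bonds change has an electronic energy at B3LYP-D3(BJ)/def2-SVP in the gas phase of 8.9 kcal/mol above the minimum at the reactant end of the path, with 1.65 Å for H6-O2 (bond order 0.15), 1.14 Å for H6-C6 (0.76), 2.36 Å for C7-Se5 (0.63).

Where does the transition state lie? The transition state comes at 42% of the stretch of the path in which the bonds change. How high is it? The calculation finds a barrier of 13.2 kcal/mol in electronic energy above the minimum at the reactant end of the path at B3LYP-D3(BJ)/def2-SVP in the gas phase. Beside that number stands a barrier of 20.8 kcal/mol in electronic energy above the minimum at the reactant end of the path at ωB97M-V/def2-TZVP//B3LYP-D3(BJ)/def2-SVP in the gas phase.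

Does H6-C6 give way ahead of H6-O2, or do the two bonds move as a pair? Along the path H6-C6 and H6-O2 change together. Is either of them further along at the transition state? At the transition state, H6-C6 and H6-O2 are about equally far along. And C7-Se5, the bond to the selenium: at which place on the stretch does it reach the middle of its change? C7-Se5 reaches half of its change at 45% of the stretch of the path in which the bonds change. How far have the forming and breaking bonds come at the transition state? The three forming and breaking bonds have made 43% of their change in bond order at the transition state, on average: by that measure (under 40% early, over 60% late) it is central; where it lies on the way, in per cent of the stretch, is another measure. Along the path the bonds change in one stage.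

One more look at O2, H6 and C7, beyond the transition state: how long are H6-O2, H6-C6 and C7-Se5 at the last point of the stretch? The point at 99% of the stretch of the path in which the bonds change has an electronic energy at B3LYP-D3(BJ)/def2-SVP in the gas phase of 4.8 kcal/mol below the minimum at the reactant end of the path, with 0.98 Å for H6-O2 (bond order 0.81), 1.98 Å for H6-C6 (0.06), 2.88 Å for C7-Se5 (0.08). From the point at 99% of that stretch the energy has 8.6 kcal/mol yet to fall to the minimum at the product end of the path. In the calculation the step has a reaction energy of -13.4 kcal/mol in electronic energy between the minima at the two ends of the path at B3LYP-D3(BJ)/def2-SVP in the gas phase.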